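I start with the drawing. The diene in the fluoro member is `[CH2:3]=[CH:6][C:7](=[CH2:5])F`, and in the chloro member it is `[CH2:3]=[CH:6][C:7](=[CH2:5])Cl`. The partner in both is `O=C1[CH:4]=[CH:8]C(=O)C(Cl)=C1`, a quinone with one ring chlorine. C3 and C5 are the methylene ends of the diene. C4 and C8 are the two ring carbons of the unsubstituted double bond, and each sits next to a carbonyl group. The ring chlorine stands on the other double bond of the quinone.

Two bonds form: C3-C8 and C5-C4. C6-C7 rises to a double bond. C3-C6 drops to a single bond, C7-C5 drops to a single bond, C8-C4 drops to a single bond. Both transition states are exo, and in each the reacting atoms form a ring of six.

What is changed? One group: the halogen on C7. C7 forms no new bond itself. It stands next to C5, which does.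

The forecaster reasoned that the halogen would act mostly through its electrons. As the new bonds form, density should drain from the diene toward the quinone. That would leave a deficiency on the diene that a halogen on C7 could feed through its lone pairs. The forecaster argued that the lone pairs of fluorine would overlap with the carbon framework better than those of chlorine. The forecaster also expected the inductive pull of fluorine to work against that donation. The forecaster concluded that the fluoro member would have the lower barrier, with a gap held down by those opposing effects.

What follows is electronic energy at ωB97M-V/def2-TZVP on geometries from B3LYP-D3(BJ)/def2-SVP in the gas phase wherever nothing else is named, with each barrier counted from the separated molecules. On the direction: the blind forecast that the fluoro member would have the lower barrier does not hold: the barrier in electronic energy above the separated molecules at ωB97M-V/def2-TZVP//B3LYP-D3(BJ)/def2-SVP in the gas phase for the fluoro member, 17.1 kcal/mol, is higher than that for the chloro member, 16.0 kcal/mol. The blind forecast of 0.8 kcal/mol for the gap by which the fluoro member would lie below the other, both barriers taken in electronic energy above the separated molecules at ωB97M-V/def2-TZVP//B3LYP-D3(BJ)/def2-SVP in the gas phase, came out 1.9 kcal/mol too large. In the calculation, the barrier in electronic energy above the separated molecules at ωB97M-V/def2-TZVP//B3LYP-D3(BJ)/def2-SVP in the gas phase of the chloro member lies 1.1 kcal/mol below that of the fluoro member.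

Now I look inside each transition state. I want to know how far the bonds have come and where charge sits. The terms come here: charges are IAO charges and bond orders are Wiberg bond orders in the IAO basis, at B3LYP-D3(BJ)/def2-SVP. Position on the path is my next question. The transition state is early in both members.

I ask about C5-C4, then C3-C8. The two members are about the same in the mean share of their change in bond order that the two forming bonds have made, the charge on C3, the charge on C8, the charge on C4 and the synchronicity, all at the transition state.

That leaves C5 itself, the methylene end next to C7. The charge on C5 at the transition state of the chloro member, -0.25 e, is more positive than that at the transition state of the fluoro member, -0.29 e.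

Where does the step end? The reaction energy in electronic energy between the separate, relaxed molecules of the two sides at ωB97M-V/def2-TZVP//B3LYP-D3(BJ)/def2-SVP in the gas phase for the fluoro member, -45.0 kcal/mol, and that for the chloro member, -45.9 kcal/mol, are about the same.

One more pair of barriers remains. The barrier in electronic energy above the separated molecules at B3LYP-D3(BJ)/def2-SVP in the gas phase for the fluoro member, 10.7 kcal/mol, is higher than that for the chloro member, 9.5 kcal/mol.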